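Student: When `CSC(=S)O[C@@H](C)CCCOC(C)=O` breaks apart, which hydrogen ends up on sulfur, and how high is the barrier for each choice?

Tutor: Let us begin with what the paths share. All three start from this one molecule, and all three give the fragment `CSC(=O)S`. With labels, the reactant reads `CS[C:4](=[S:6])[O:5][C@@H:2](C)[CH2:3]CCOC(C)=O`. C2 carries O5, O5 is joined to C4, and C4 carries S6 by a double bond. In every path C2-O5 breaks, a hydrogen leaves a carbon next to C2, and that hydrogen forms a new bond to S6. O5-C4 rises to a double bond and C4-S6 drops to a single bond. At the transition state the reacting atoms form a ring of six atoms: S6, C4, O5, C2, the neighbouring carbon and the moving hydrogen.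

The fork lies in that neighbouring carbon. C2 has two such neighbours, the methyl carbon and the methylene carbon of the chain. The methyl hydrogen path is drawn `CS[C:4](=[S:6])[O:5][C@H:2](CCCOC(C)=O)[CH3:8]>>CS[C:4]([SH:6])=[O:5].CC(=O)OCCC[CH:2]=[CH2:8]`: H8 leaves C8, C8-C2 rises to a double bond, and the alkene is `C=CCCCOC(C)=O`. The methylene hydrogen E-alkene path is drawn `CS[C:4](=[S:6])[O:5][C@@H:2](C)[CH2:3]CCOC(C)=O>>CS[C:4]([SH:6])=[O:5].CC(=O)OCC/[CH:3]=[CH:2]/C`: H3 leaves C3, C3-C2 rises to a double bond, and the alkene is `C/C=C/CCOC(C)=O`. The methylene hydrogen Z-alkene path moves the other hydrogen on C3 (also called H3), `CS[C:4](=[S:6])[O:5][C@@H:2](C)[CH2:3]CCOC(C)=O>>CS[C:4]([SH:6])=[O:5].CC(=O)OCC/[CH:3]=[CH:2]\C`, and gives `C/C=C\CCOC(C)=O`.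

So there are three questions. What does each transition state look like, how high does each one stand, and which bond has moved furthest in each?

By bond order is meant the Wiberg bond order in the IAO basis, at B3LYP-D3(BJ)/def2-SVP. Take the E-alkene path: its saddle point shows 1.84 Å for H3-S6 and 1.23 Å for H3-C3 and 2.19 Å for C2-O5 at the transition state of the methylene hydrogen E-alkene path. Here on average the three forming and breaking bonds stand at 47% of their change in bond order. The methyl hydrogen path has 1.86 Å for H8-S6 and 1.23 Å for H8-C8 and 2.18 Å for C2-O5 at the transition state of the methyl hydrogen path, and on average the three forming and breaking bonds stand at 47% of their change in bond order. The Z-alkene path has 1.85 Å for H3-S6 and 1.23 Å for H3-C3 and 2.17 Å for C2-O5 at the transition state of the methylene hydrogen Z-alkene path, and on average the three forming and breaking bonds stand at 46% of their change in bond order.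

Now to the energies: unless something else is named, barriers are counted from the reactant at its lowest located minimum and given in electronic energy, in the gas phase, at ωB97M-V/def2-TZVP//B3LYP-D3(BJ)/def2-SVP. For the three paths, in rising order of the barrier in electronic energy above the reactant at its lowest located minimum at ωB97M-V/def2-TZVP//B3LYP-D3(BJ)/def2-SVP in the gas phase: the methylene hydrogen E-alkene path, 39.5 kcal/mol; the methyl hydrogen path, 41.5 kcal/mol, and the methylene hydrogen Z-alkene path, 42.0 kcal/mol, about the same. On the choice of hydrogen, the methylene hydrogen E-alkene path is favoured over the methyl hydrogen path, of the paths computed. In numbers, the barrier in electronic energy above the reactant at its lowest located minimum at ωB97M-V/def2-TZVP//B3LYP-D3(BJ)/def2-SVP in the gas phase of the methylene hydrogen E-alkene path lies 2.0 kcal/mol below that of the methyl hydrogen path. For the two alkene geometries, the barrier in electronic energy above the reactant at its lowest located minimum at ωB97M-V/def2-TZVP//B3LYP-D3(BJ)/def2-SVP in the gas phase of the methylene hydrogen Z-alkene path lies 2.5 kcal/mol above that of the methylene hydrogen E-alkene path.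

How do the two sides of each reaction compare? In rising order of the reaction energy in electronic energy between the separate, relaxed molecules of the two sides at ωB97M-V/def2-TZVP//B3LYP-D3(BJ)/def2-SVP in the gas phase: the methylene hydrogen E-alkene path, 15.0 kcal/mol, and the methylene hydrogen Z-alkene path, 15.2 kcal/mol, about the same; the methyl hydrogen path, 17.4 kcal/mol.

Where does the saddle point stand along each path? The transition state is central in all three paths.

Last, how does C2-O5 compare with the two bonds to the moving hydrogen? At the transition state of the methylene hydrogen E-alkene path, H3-S6 is less advanced than C2-O5, and C2-O5 is further along than H3-C3 at the transition state of the methylene hydrogen E-alkene path. Ask the same of the methyl hydrogen path: at the transition state of the methyl hydrogen path, C2-O5 is further along than H8-S6, and at the transition state of the methyl hydrogen path, H8-C8 is less advanced than C2-O5. And the Z-alkene path? C2-O5 is further along than H3-S6 at the transition state of the methylene hydrogen Z-alkene path, and at the transition state of the methylene hydrogen Z-alkene path, C2-O5 is further along than H3-C3.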